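The bonds to be made in `COC(=O)[C:3]#[N+:7][N-:5]C.CCCC[C:4]#[CH:1]>>CCCC[c:4]1[n:5](C)[n:7][c:3](C(=O)OC)[cH:1]1` are C3-C1 and N5-C4. The step drawn here, read from left to right, is a 1,3-dipolar cycloaddition of a nitrile imine to an alkyne.

Does any bond have to break outright? None does in the drawing. C3-N7 drops to a double bond, and C1-C4 drops to a double bond.

What is the molecule with the two nitrogens? It is an open chain. C3 bears a methyl ester group and is triple-bonded to N7, which has a formal positive charge. N7 is single-bonded to N5, which has a formal negative charge and bears a methyl group.

What is its partner? It is a terminal alkyne, with a hydrogen on C1 and a straight butyl chain on C4.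

What does the product look like? It is a neutral five-membered ring with its two nitrogens adjacent, and its atoms run N5, N7, C3, C1, C4. The methyl group on N5 and the butyl chain on C4 are on neighbouring ring atoms.

What shape do the reacting atoms take on the way? At the saddle point, C1, C3, C4, N5 and N7 form a ring of five atoms.

Every barrier is taken from the separated molecules; no structure was relaxed in a solvent model: each such model acts on the gas-phase geometries as they are; one level serves throughout, B3LYP-D3(BJ)/def2-SVP, and the energies are electronic. The barrier of this step is 3.3 kcal/mol in the gas phase, 5.5 kcal/mol in a conductor-like polarizable continuum model of acetonitrile; that makes a shift of +2.2 kcal/mol. Looking at all 341 counted steps of this class, the median of the shifts is +2.1 kcal/mol, and +1.3 kcal/mol to +3.1 kcal/mol is the span of eight in ten; this step, itself counted, lies within that span. As for a further step of this class, add 2.1 kcal/mol to its barrier in the gas phase to estimate the one in the conductor-like model of acetonitrile; the margin that goes with the estimate is 1.0 kcal/mol, the farthest that the span runs from its median; such a margin leaves the continuum model's own error aside. With this step's own numbers the rule reads 3.3 kcal/mol plus 2.1 kcal/mol, or 5.4 kcal/mol, while the conductor-like model of acetonitrile gives 5.5 kcal/mol, so that 0.1 kcal/mol lies between the two, inside the margin; the barrier in the gas phase, left as it is, lies 2.2 kcal/mol from the value computed in the conductor-like model of acetonitrile.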